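For the step `C1COC([C:8]#[N+:4][S-:6])O1.N#CC[N:3]=[CH2:9]>>N#CC[N:3]1[C:8](C2OCCO2)=[N:4][S:6][CH2:9]1`, which bonds change, what does the transition state look like, and how high is the barrier?

The answer opens with the frontier orbitals of the two molecules, where partner A is `[S-:6][N+:4]#[C:8]C1OCCO1`, which bears N4, S6 and C8, and partner B is `[CH2:9]=[N:3]CC#N`, which bears N3 and C9. Partner A has the HOMO of partner A at -6.0 eV at B3LYP-D3(BJ)/def2-SVP and the LUMO of partner A at -0.7 eV at B3LYP-D3(BJ)/def2-SVP. Partner B has the HOMO of partner B at -7.8 eV at B3LYP-D3(BJ)/def2-SVP and the LUMO of partner B at -1.2 eV at B3LYP-D3(BJ)/def2-SVP. Which occupied orbital lies closer to the empty orbital of the other molecule? The gap from the HOMO of partner A to the LUMO of partner B at B3LYP-D3(BJ)/def2-SVP, 4.9 eV, is smaller than the gap from the HOMO of partner B to the LUMO of partner A at B3LYP-D3(BJ)/def2-SVP, 7.1 eV.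

As drawn, from left to right, this step is a 1,3-dipolar cycloaddition of a nitrile sulfide to an imine.

Partner A carries a five-membered ring with two oxygen atoms. That ring stands on C8, which is triple-bonded to N4, and N4 bears S6; the drawing puts a positive formal charge on N4 and a negative one on S6. In partner B, N3 is double-bonded to the methylene end C9 and also carries a methylene group with a cyano group on it. Two bonds form, C8-N3 and S6-C9, so a ring closes through N3, C8, N4, S6 and C9. N3-C9 drops to a single bond, and C8-N4 is drawn double in the product.

How long are the two new bonds at the saddle point, and has one come further than the other? The optimised structure has a single imaginary frequency of 261i cm-1 and lengths of 2.09 Å for C8-N3 and 2.74 Å for S6-C9 at the transition state. To measure progress, note that by bond order is meant the Wiberg bond order in the IAO basis, by charge the IAO charge, at B3LYP-D3(BJ)/def2-SVP. The bond order of C8-N3 at the transition state, 0.29, and that of S6-C9, 0.26, are about the same. C8-N3 has made 25% of its change in bond order at the transition state, and S6-C9 has made 24% of its change in bond order. C8-N3 and S6-C9 are about equally far along at the transition state, with a synchronicity of 0.97 at the transition state. The bonds already present in the partners appear as C8-N4 with a bond order of 2.24 at the transition state and N3-C9 with a bond order of 1.71.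

Where between the two ends does this point lie? This is an early transition state, and along the path the bonds change in one stage.

Does charge move between the partners by this point? The sulfur end of partner A shows a charge of -0.11 e on S6 at the reactant end of the path and a charge of -0.05 e on S6 at the transition state. The methylene end of partner B shows a charge of -0.08 e on C9 at the reactant end of the path and a charge of -0.11 e on C9 at the transition state.

How high is the climb? Here what follows is electronic energy at ωB97M-V/def2-TZVP on geometries from B3LYP-D3(BJ)/def2-SVP in the gas phase, with each barrier counted from the complex of the two partners, wherever nothing else is named. The calculation gives an 8.1 kcal/mol barrier at ωB97M-V/def2-TZVP//B3LYP-D3(BJ)/def2-SVP in the gas phase, in electronic energy, above the complex of the two partners. Where does the step end? Beyond the saddle point comes a -43.5 kcal/mol reaction energy at ωB97M-V/def2-TZVP//B3LYP-D3(BJ)/def2-SVP in the gas phase, in electronic energy, between the minima at the two ends of the path.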